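Which bonds have to be made and broken in `C[C:7]#[N+:5][S-:4].CC(=O)O[C:2]1=[CH:8]CCC1>>CC(=O)O[C@@:2]12CCC[C@@H:8]1[C:7](C)=[N:5][S:4]2`? Two bonds form, C7-C8 and S4-C2. No bond breaks outright: C7-N5 drops from a triple to a double bond, and C8-C2 drops to a single bond. Every atom of both partners ends up in the product.

What does each partner bring to these changes? In `C[C:7]#[N+:5][S-:4]`, C7 carries a methyl group and a triple bond to N5, and N5 is joined to S4 at the other end of the chain. As drawn, N5 bears a formal plus charge and S4 a formal minus charge. In `CC(=O)O[C:2]1=[CH:8]CCC1`, a ring of five carbons holds one double bond, between C2 and C8. C2 carries the ester oxygen and C8 carries one hydrogen, and the remaining three ring atoms are methylene groups.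

Which end of the chain goes to which ring carbon? The drawn product answers this directly. S4, the sulfur end, goes to C2, the carbon with the ester oxygen. C7, the carbon end, goes to C8, the carbon with the hydrogen.

What stands at the end of the step? The product is `CC(=O)O[C@@:2]12CCC[C@@H:8]1[C:7](C)=[N:5][S:4]2`. A new ring of five atoms runs through C2, C8, C7, N5 and S4, and it shares the carbon pair C2 and C8 with the old ring of five carbons. The formal charges are gone from N5 and S4. The nitrogen-sulfur bond is drawn single on both sides of the arrow, and the ester group and the methyl group stay whole. C2 now holds the ester oxygen, S4, C8 and a ring methylene group, and C8 keeps its hydrogen.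

Each number in a solvent rests on single points at the gas-phase geometries, in electronic energy at B3LYP-D3(BJ)/def2-SVP, and is set against the gas phase; the barrier is counted from the complex of the two partners; up to 0.5 kcal/mol counts as about the same.

For the step as drawn, the calculation finds a barrier of 18.7 kcal/mol in the gas phase.

In the conductor-like model acetonitrile raises the barrier by 0.6 kcal/mol and toluene raises it by 0.3 kcal/mol: the second counts as about the same as in the gas phase.

In SMD acetonitrile raises the barrier by 0.8 kcal/mol and toluene raises it by 0.8 kcal/mol.

For each solvent the two continuum models, the conductor-like one and SMD, give barriers within 0.5 kcal/mol of each other.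

The charges are IAO charges.

The labelled atoms are the sulfur, nitrogen and carbon of the chain, S4, N5 and C7, and the two ring carbons C2 and C8; at them C7-C8 and S4-C2 form, C7-N5 drops to a double bond and C8-C2 drops to a single bond.

Signs aside, the labelled atoms bear about as much charge at the transition state as at the reactant end of the path.

In every 100 steps computed alike whose labelled atoms bear about as much charge, signs aside, at the transition state, acetonitrile in the conductor-like model lowers the barrier in 47, raises it in 18 and leaves it about the same in 35: this step belongs to the 18 with the higher barrier; in SMD acetonitrile raises this step's barrier.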